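`C[Si:7](C)(C)[C:8](c1ccc(C#N)cc1)=[O:6]>>C[Si:7](C)(C)[O:6][C:8]c1ccc(C#N)cc1`

`COc1ccc([C:8](=[O:6])[Si:7](C)(C)C)cc1>>COc1ccc([C:8][O:6][Si:7](C)(C)C)cc1`

The two reactions drawn here belong to one class: read from left to right, each is a 1,2-shift of silicon from carbon to oxygen in an acylsilane.

What stays the same in both reactions is the working end of the molecule: a trimethylsilyl group, with Si7 as its silicon, is bonded directly to the carbonyl carbon C8, and C8 is double-bonded to O6. Read each starting material as a ketone with silicon in place of one of its two carbon groups. The three methyl groups stay on Si7 from start to finish. The Si7-O6 bond forms, the Si7-C8 bond breaks, and C8-O6 drops to a single bond.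

The one thing changed is the aryl group on C8. The 4-cyanophenyl member carries a benzene ring with a cyano group; the 4-methoxyphenyl member carries a benzene ring with a methoxy group. That ring is bonded directly to C8, an atom that loses a bond, and the ring's own bond to C8 is untouched. The cyano or methoxy group is further off, on the ring carbon para to the one bonded to C8.

In each product, C8 is left with two bonds, one to the ring and one to O6. That is a carbene carbon, and each product is a siloxycarbene, with O6 now carrying the trimethylsilyl group.

Electronic energy and the gas phase apply to every barrier here; which barrier is the lower is said only for gaps over 1.0 kcal/mol; the geometries come from B3LYP-D3(BJ)/def2-SVP for both levels; both members' barriers are counted from the reactant at its lowest located minimum.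

The barriers at B3LYP-D3(BJ)/def2-SVP are 36.0 kcal/mol for the 4-cyanophenyl member and 34.1 kcal/mol for the 4-methoxyphenyl member; the gap is 1.9 kcal/mol, and the lower barrier is the 4-methoxyphenyl member's.

The 4-cyanophenyl member comes to a barrier of 29.3 kcal/mol at ωB97M-V/def2-TZVP, the 4-methoxyphenyl member to one of 27.4 kcal/mol; between the two lies a gap of 1.9 kcal/mol, the 4-methoxyphenyl member being the lower.

Between B3LYP-D3(BJ)/def2-SVP and ωB97M-V/def2-TZVP the two barriers move by -6.7 kcal/mol (the 4-cyanophenyl member) and -6.7 kcal/mol (the 4-methoxyphenyl member); the gap, the 4-methoxyphenyl member's barrier less the 4-cyanophenyl member's, stays at -1.9 kcal/mol: unchanged to the tenth.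

With 98 pairs of 80 reactions of this class counted, the sizes of the moves have these medians: 6.8 kcal/mol for a barrier, 0.5 kcal/mol for a gap; for eight of ten gaps the move is 1.0 kcal/mol or less; among the 60 pairs with a called gap at B3LYP-D3(BJ)/def2-SVP the order is the same at ωB97M-V/def2-TZVP for 54, the other way round for none and too close to call for 6; this pair is one of those counted.

With a further pair of the class in view, carry the gap over from B3LYP-D3(BJ)/def2-SVP to ωB97M-V/def2-TZVP unchanged and allow 1.0 kcal/mol, which covers eight cases of ten; against a gap's 0.5 kcal/mol, a barrier's own median move is 6.8 kcal/mol: twice as much or more; these numbers are on the change of level alone, not on how true either level is.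

Worked on this pair: a move of 0.0 kcal/mol, within the allowance of 1.0 kcal/mol; and the order stands: the lower barrier is the 4-methoxyphenyl member's at B3LYP-D3(BJ)/def2-SVP and at ωB97M-V/def2-TZVP.

How often such an estimate holds was counted on some computed cases of the class; for further cases it may hold less often.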